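What do the drawn structures alone say? In `NC(C=O)[CH:3]([OH:9])[NH2:4]` the carbon C3 carries four different partners: the hydrogen H3, the hydroxyl oxygen O9, the amino nitrogen N4, and a neighbouring carbon that itself bears a second amino group and the aldehyde group. On the product side stand `[H]/[O+:9]=[C-:3]/C(N)C=O` and `[NH3:4]`. Ammonia has left, and C3 keeps only two neighbours, O9 and the carbon next to it.

Which bonds have to change for that? C3-N4 breaks, C3-H3 breaks, and N4-H3 forms. The hydrogen that ammonia takes along comes from the very carbon that the nitrogen leaves. C3-O9 is drawn single in the reactant and rises to a double bond in the product, where O9 has a formal positive charge and C3 a formal negative one. At the saddle point the reacting atoms C3, H3 and N4 form a ring of three atoms.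

Nothing so far tells how much this costs, and a cost means nothing until its terms are fixed. For what comes next, the level is B3LYP-D3(BJ)/def2-SVP in the gas phase and the energies are given in electronic energy, unless something else is named; a barrier is counted from the minimum at the reactant end of the path. The saddle point and the minima on both sides were optimised there; all the other levels are single points on those geometries.

How high is the climb at the geometry's own level? The calculation gives a barrier of 80.9 kcal/mol in electronic energy above the minimum at the reactant end of the path at B3LYP-D3(BJ)/def2-SVP in the gas phase. And where does the path end? It gives a reaction energy of 65.3 kcal/mol in electronic energy between the minima at the two ends of the path at B3LYP-D3(BJ)/def2-SVP in the gas phase.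

How much of that barrier hangs on the dispersion term? For the same functional and basis set the calculation gives a barrier of 80.7 kcal/mol in electronic energy above the minimum at the reactant end of the path at B3LYP/def2-SVP//B3LYP-D3(BJ)/def2-SVP in the gas phase. As for the term itself, at B3LYP-D3(BJ)/def2-SVP, in electronic energy, the D3(BJ) dispersion term moves the barrier, counted from the minimum at the reactant end of the path, by 0.2 kcal/mol, which counts as about the same. The end of the path then comes with a reaction energy of 64.0 kcal/mol in electronic energy between the minima at the two ends of the path at B3LYP/def2-SVP//B3LYP-D3(BJ)/def2-SVP in the gas phase.

What does another functional with another basis set make of the same saddle point? The next level yields a barrier of 86.8 kcal/mol in electronic energy above the minimum at the reactant end of the path at M06-2X/def2-TZVP//B3LYP-D3(BJ)/def2-SVP in the gas phase. Against the starting level, going from B3LYP-D3(BJ)/def2-SVP to M06-2X/def2-TZVP//B3LYP-D3(BJ)/def2-SVP, in electronic energy in the gas phase, raises the barrier, counted from the minimum at the reactant end of the path, by 5.9 kcal/mol. For the two ends of the path it gives a reaction energy of 64.8 kcal/mol in electronic energy between the minima at the two ends of the path at M06-2X/def2-TZVP//B3LYP-D3(BJ)/def2-SVP in the gas phase.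

One functional remains to be asked. It gives a barrier of 84.7 kcal/mol in electronic energy above the minimum at the reactant end of the path at ωB97M-V/def2-TZVP//B3LYP-D3(BJ)/def2-SVP in the gas phase, and for the ends of the path a reaction energy of 62.2 kcal/mol in electronic energy between the minima at the two ends of the path at ωB97M-V/def2-TZVP//B3LYP-D3(BJ)/def2-SVP in the gas phase. Which way does its barrier move, and by how much? The calculation finds that going from B3LYP-D3(BJ)/def2-SVP to ωB97M-V/def2-TZVP//B3LYP-D3(BJ)/def2-SVP, in electronic energy in the gas phase, raises the barrier, counted from the minimum at the reactant end of the path, by 3.7 kcal/mol.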